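The fluoro member is `CO[C:6]1=[C:8](F)[CH2:7][S:1](=O)(=O)[CH2:5]1>>CO[C:6]([C:8](F)=[CH2:7])=[CH2:5].O=[S:1]=O`, and the trimethylsilyl member is `CO[C:6]1=[C:8]([Si](C)(C)C)[CH2:7][S:1](=O)(=O)[CH2:5]1>>CO[C:6]([C:8]([Si](C)(C)C)=[CH2:7])=[CH2:5].O=[S:1]=O`. The pair shown is made of two reactions of a single class: from left to right as drawn, a cheletropic loss of sulfur dioxide from a 3-sulfolene to a diene each time.

One group is exchanged between the two members: C8 bears a fluorine atom in the fluoro member and a trimethylsilyl group in the trimethylsilyl member. The left-hand side of each reaction holds one molecule, a five-membered ring built from S1, C5, C6, C8 and C7, with two oxygen atoms on S1 and a double bond between C6 and C8. The right-hand side holds two molecules: sulfur dioxide, which keeps S1 and its two oxygen atoms, and an open-chain diene, `[CH2:7]=[C:8](F)[C:6](=[CH2:5])OC` in the fluoro member and `[CH2:5]=[C:6](OC)[C:8](=[CH2:7])[Si](C)(C)C` in the trimethylsilyl member. Two bonds break, C7-S1 and C5-S1, and the ring is gone with them. C7-C8 rises to a double bond, as does C6-C5, and C8-C6 drops to a single bond. On both sides the exchanged group stands directly on C8. That atom is itself one whose bonds change, and it lies next to C7, which parts from S1, and next to C6. C5, the other carbon atom that parts from S1, lies one atom further off.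

Both reaction energies are defined alike: the difference between the separate, relaxed molecules of the two sides, with the left-hand side subtracted; only the level changes; the reaction energies stay electronic and in the gas phase; lower means more negative or less positive, and a lower member is named only where the two differ by more than 1.0 kcal/mol; the structures of reactants and products were optimised once, at B3LYP-D3(BJ)/def2-SVP, and both levels use them. At B3LYP-D3(BJ)/def2-SVP, -0.6 kcal/mol is computed as the reaction energy of the fluoro member, 8.3 kcal/mol as that of the trimethylsilyl member; the fluoro member's reaction energy is the lower of the two, by 8.9 kcal/mol. At ωB97M-V/def2-TZVP the reaction energy of the fluoro member is 9.5 kcal/mol and that of the trimethylsilyl member 17.2 kcal/mol; the two differ by 7.7 kcal/mol, with the fluoro member the lower. Run the trimethylsilyl member's reaction forwards and the fluoro member's backwards, on paper: the energy of that exchange is the trimethylsilyl member's reaction energy less the fluoro member's. From B3LYP-D3(BJ)/def2-SVP to ωB97M-V/def2-TZVP, +10.1 kcal/mol is the shift of the fluoro member's reaction energy and +8.9 kcal/mol that of the trimethylsilyl member's; the difference reads +8.9 kcal/mol at B3LYP-D3(BJ)/def2-SVP and +7.7 kcal/mol at ωB97M-V/def2-TZVP and so changes by 1.2 kcal/mol. The count for this class covers 397 pairs built from 293 reactions: by size, reaction energies shift by 9.1 kcal/mol in the median and differences change by 0.7 kcal/mol; eight in ten differences change by no more than 1.5 kcal/mol; 300 pairs can be ranked at B3LYP-D3(BJ)/def2-SVP, and at ωB97M-V/def2-TZVP the ranking is unchanged in 269, reversed in none and lost, as too close, in 31; that count includes this pair. Given a further pair from this class, the difference at B3LYP-D3(BJ)/def2-SVP is kept as the estimate at ωB97M-V/def2-TZVP, with 1.5 kcal/mol either way covering eight cases out of ten; the ranking is kept in 269 of 300 ranked pairs; single reaction energies are shifted at least twice as much, 9.1 kcal/mol against 0.7 kcal/mol in the median; the counts compare one setting with the other and give no verdict on either level. In this pair the difference changes by 1.2 kcal/mol, within the rule's 1.5 kcal/mol; the ranking is the same both times: the fluoro member lies lower at B3LYP-D3(BJ)/def2-SVP and at ωB97M-V/def2-TZVP.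

How often such an estimate holds was counted on some computed cases of the class; for further cases it may hold less often.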